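`C1CC12[CH:3]=[CH:7][CH:5]=[CH:4]2.Fc1cc(F)cc([CH:8]=[O:9])c1`

Start with the ring of six reacting atoms at the saddle point, C3, C7, C5, C4, O9 and C8, and with the reaction that brings them there: `C1CC12[CH:3]=[CH:7][CH:5]=[CH:4]2.Fc1cc(F)cc([CH:8]=[O:9])c1>>Fc1cc(F)cc([C@H:8]2[C@@H:3]3C4(CC4)[C@@H:4]([CH:5]=[CH:7]3)[O:9]2)c1`.

Read the left side with me. The five-membered ring holds a double bond from C3 to C7 and another from C5 to C4, and C3 and C4 are both joined to the carbon shared with the three-membered ring. Your second molecule is an aldehyde on a difluorophenyl ring: C8 is its carbon, O9 its oxygen. What must change to reach the right side? C3-C8 forms, and C4-O9 forms. C8-O9 drops to a single bond. C3-C7 and C5-C4 each drop to a single bond, while C7-C5 rises to a double bond. The three-membered ring stays as drawn.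

The step drawn here, read from left to right, is a hetero-Diels-Alder reaction of a diene with a heterodienophile.

Where do the energies come from? The saddle point and the minima on both sides were optimised at B3LYP-D3(BJ)/def2-SVP. Three further levels are single points on those structures: PBE0-D3(BJ)/def2-SVP, PBE0-D3(BJ)/def2-TZVP and ωB97X-D/def2-SVP. How high is the barrier at each, and how far apart do the numbers lie?

The setting, unless another is named: electronic energy, B3LYP-D3(BJ)/def2-SVP, the gas phase, with a barrier measured from the separated molecules. On that footing the calculation gives a barrier of 17.8 kcal/mol in electronic energy above the separated molecules at B3LYP-D3(BJ)/def2-SVP in the gas phase. And the first single point? It returns a barrier of 13.9 kcal/mol in electronic energy above the separated molecules at PBE0-D3(BJ)/def2-SVP//B3LYP-D3(BJ)/def2-SVP in the gas phase. Now you change the basis set, and the step shows a barrier of 16.9 kcal/mol in electronic energy above the separated molecules at PBE0-D3(BJ)/def2-TZVP//B3LYP-D3(BJ)/def2-SVP in the gas phase. The last single point, with its other functional, brings a barrier of 19.0 kcal/mol in electronic energy above the separated molecules at ωB97X-D/def2-SVP//B3LYP-D3(BJ)/def2-SVP in the gas phase.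

What about the two ends of the path? Take the levels in the same order. You begin with a reaction energy of -3.6 kcal/mol in electronic energy between the separate, relaxed molecules of the two sides at B3LYP-D3(BJ)/def2-SVP in the gas phase. Next comes a reaction energy of -12.5 kcal/mol in electronic energy between the separate, relaxed molecules of the two sides at PBE0-D3(BJ)/def2-SVP//B3LYP-D3(BJ)/def2-SVP in the gas phase. The third entry is a reaction energy of -7.7 kcal/mol in electronic energy between the separate, relaxed molecules of the two sides at PBE0-D3(BJ)/def2-TZVP//B3LYP-D3(BJ)/def2-SVP in the gas phase. The step closes with a reaction energy of -9.7 kcal/mol in electronic energy between the separate, relaxed molecules of the two sides at ωB97X-D/def2-SVP//B3LYP-D3(BJ)/def2-SVP in the gas phase.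

Now set each barrier beside the value from the level of the geometry. What separates them, level by level? In electronic energy in the gas phase, the change from B3LYP-D3(BJ)/def2-SVP to PBE0-D3(BJ)/def2-SVP//B3LYP-D3(BJ)/def2-SVP lowers the barrier, counted from the separated molecules, by 3.9 kcal/mol. Turn to the next basis set: in electronic energy in the gas phase, the change from B3LYP-D3(BJ)/def2-SVP to PBE0-D3(BJ)/def2-TZVP//B3LYP-D3(BJ)/def2-SVP moves the barrier, counted from the separated molecules, by 0.9 kcal/mol: the two values count as about the same. For the remaining level, in electronic energy in the gas phase, the change from B3LYP-D3(BJ)/def2-SVP to ωB97X-D/def2-SVP//B3LYP-D3(BJ)/def2-SVP raises the barrier, counted from the separated molecules, by 1.2 kcal/mol.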